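Start with the groups that sit at the reacting atoms, as the drawing has them: `COc1ccc(/[CH:4]=[CH:7]/[CH2:9][O:6][C:2](C(Cl)(Cl)Cl)=[NH:3])cc1>>COc1ccc([C@H:4]([CH:7]=[CH2:9])[NH:3][C:2](C(Cl)(Cl)Cl)=[O:6])cc1`. As drawn, from left to right, this step is a [3,3]-sigmatropic rearrangement of an allylic imidate to an amide (the Overman type).

In the reactant, a para-methoxyphenyl ring sits on C4, which is one end of the trans alkene C4-C7. C4 and C7 each carry one hydrogen. C7 is joined to C9, a methylene carbon with two hydrogens, and C9 is bonded to O6. O6 leads on to C2, which bears a trichloromethyl group and is double-bonded to N3. N3 carries one hydrogen. The reacting chain therefore has the aryl ring at its carbon end and the trichloromethyl group on its imidate carbon, C2.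

The product is a secondary amide of trichloroacetic acid, with an allylic, benzylic carbon on its nitrogen. The new bond on the product side is N3-C4, and the bond that is gone is O6-C9. C2-O6 rises to a double bond and N3-C2 drops to a single bond, which makes C2 the carbonyl carbon of the amide. C9-C7 rises to a double bond and C7-C4 drops to a single bond, which leaves C7 and C9 as a vinyl group on C4, with C9 as its terminal methylene carbon. C4 now holds N3, the aryl ring, the vinyl group and one hydrogen. These are four different groups, and the product is drawn as a single enantiomer.

The geometries come from B3LYP-D3(BJ)/def2-SVP and stay the same at both levels; a reaction energy is the difference between the reactant and the product, each at its lowest located minimum; the energies are electronic, in the gas phase. The reaction energy of this step is -16.1 kcal/mol at B3LYP-D3(BJ)/def2-SVP, -14.5 kcal/mol at B3LYP-D3(BJ)/def2-TZVP: a shift of +1.6 kcal/mol. For this class (279 counted steps), the median shift is +1.6 kcal/mol, with eight of ten between +0.6 kcal/mol and +2.5 kcal/mol; this step is among those counted and lies inside that span. As to a further step of the class, add 1.6 kcal/mol to its reaction energy at B3LYP-D3(BJ)/def2-SVP to estimate the one at B3LYP-D3(BJ)/def2-TZVP, with a margin of 1.0 kcal/mol (how far that span reaches from its median); the margin tells how well the one level can stand in for the other in this class, not how accurate either is. Worked on this step, -16.1 kcal/mol plus 1.6 kcal/mol makes -14.5 kcal/mol: the value at B3LYP-D3(BJ)/def2-TZVP, to the tenth.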